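The bonds to be made and broken are read from the reaction as drawn, `C[C:2](C)=[S+:8][O-:5].c1cc([C:3]#[CH:1])co1>>C[C:2]1(C)[S:8][O:5][CH:1]=[C:3]1c1ccoc1`. As drawn, from left to right, this step is a 1,3-dipolar cycloaddition of a sulfine (a thiocarbonyl oxide) to an alkyne. Two bonds form, C2-C3 and O5-C1, and neither has a counterpart on the left side. No drawn bond is lost outright: C2-S8 drops to a single bond, and the triple bond C3-C1 becomes a double bond. The left side holds two molecules. One is the sulfine `C[C:2](C)=[S+:8][O-:5]`, in which C2 carries two methyl groups and a double bond to S8, while S8 carries O5, with a formal positive charge on S8 and a formal negative charge on O5. The other is the alkyne `[CH:1]#[C:3]c1ccoc1`, a furan ring with an ethynyl group on the ring carbon next but one to the ring oxygen; C3 is the alkyne carbon joined to the furan ring, and C1 is the terminal alkyne carbon with its one hydrogen. The right side holds one molecule, `C[C:2]1(C)[S:8][O:5][CH:1]=[C:3]1c1ccoc1`, with a five-membered ring of C2, S8, O5, C1 and C3. S8 and O5 bear no formal charge in this ring. The furan ring stands on one end of the ring's carbon-carbon double bond and the hydrogen on the other. One set of geometries, optimised at B3LYP-D3(BJ)/def2-SVP, serves both levels; the energies are electronic, in the gas phase; by reaction energy is meant the difference between the separate, relaxed molecules of the two sides. From B3LYP/def2-SVP to B3LYP-D3(BJ)/def2-SVP this step's reaction energy goes from -48.4 kcal/mol to -57.3 kcal/mol; that is a shift of -8.9 kcal/mol. Among the 679 steps counted for this class, the median shift is -8.7 kcal/mol, with eight of ten between -10.6 kcal/mol and -6.5 kcal/mol; this step, one of those counted, lies inside that span. Given a further step of the class, take 8.7 kcal/mol off its reaction energy at B3LYP/def2-SVP to estimate the one at B3LYP-D3(BJ)/def2-SVP, usually to within 2.2 kcal/mol, as far as that span reaches from the median; the margin tells how well the one level can stand in for the other in this class, not how accurate either is. For this step the rule yields -48.4 kcal/mol less 8.7 kcal/mol, that is -57.1 kcal/mol, against -57.3 kcal/mol at B3LYP-D3(BJ)/def2-SVP, a gap of 0.2 kcal/mol, inside the margin.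

How often such an estimate holds was counted on some computed cases of the class; for further cases it may hold less often.

The def2-SVP basis is too small for the bonds of oxidised sulfur. B3LYP-D3(BJ)/def2-SVP puts this step's reaction energy too low: on the same geometries ωB97M-V/def2-TZVP gives -45.7 kcal/mol.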